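The forecaster saw the structures, the bonds that change, the level and the medium, and it saw no number of the calculation. A sceptic starts by fixing what that leaves open. The drawn molecules say which atoms must meet, and they are silent on how close those atoms stand at the saddle point, how high that point lies and how far the bonds have come there. The step as drawn is `[Cl:8][C:5][Cl:6].C[Si](C)(C)CC[C:4]#[CH:9]>>C[Si](C)(C)CC[C:4]1=[CH:9][C@:5]1([Cl:8])[Cl:6]`. As drawn, from left to right, this step is an addition of a singlet carbene to an alkyne (a cyclopropene forms). Partner A is `[Cl:8][C:5][Cl:6]`, which bears C5, Cl6 and Cl8, and partner B is `[CH:9]#[C:4]CC[Si](C)(C)C`, which bears C4 and C9.

The drawing can be read without any computing. C5 carries the two chlorines, Cl6 and Cl8. C4 and C9 are joined by the triple bond; C9 is the terminal carbon, and C4 bears the chain that ends in a silicon with three methyl groups. C5-C9 forms and C5-C4 forms. C9-C4, triple on the left, is drawn double on the right. The product as drawn holds a three-membered ring.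

From these structures the forecaster reasoned that the two chlorines would donate lone-pair density into the empty p orbital of C5, and that the carbene would stay strongly electrophilic. The forecaster judged the alkyne essentially unactivated because the silyl group should be electronically mild. The forecaster reasoned that the terminal carbon C9 would be easier to approach. It also argued that the alkyl group on C4 would shift electron density slightly toward C9. The bond to C9 should then be a little shorter than the bond to C4 at the transition state. Both distances should be long, because the forecaster expected an exothermic addition with little bond formation at that point. The forecaster thought alkynes somewhat less reactive toward carbenes than alkenes, and it expected a barrier a bit higher for that reason. It also expected the formation of two carbon-carbon bonds from a high-energy carbene to keep the transition state early.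

What has to be known first is the shape of the path. The path has a single stage. Its crest shows a single imaginary frequency of 277i cm-1.

How far apart do the carbons stand at that crest? The optimised structure has a C5-C9 distance of 2.55 Å at the transition state. The forecast of 2.25 Å for C5-C9 came out 0.30 Å too short. For the bond to C4, the computed geometry shows a C5-C4 distance of 2.13 Å. The forecast of 2.45 Å for C5-C4 came out 0.32 Å too long. C5-C4 at the transition state, 2.13 Å, is shorter than C5-C9, 2.55 Å. How does the motion divide between the two? C5-C9 makes up 22% of the stretching of the two forming bonds in the imaginary mode, and C5-C4 makes up 78% of the stretching of the two forming bonds in the imaginary mode. For comparison, the computed ring has a C5-C9 distance of 1.45 Å at the product end of the path and a C5-C4 distance of 1.46 Å.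

Distances alone leave open how much bonding is present. The bond orders are of Wiberg's kind, in the IAO basis and the charges are IAO charges. The two new bonds show C5-C9 with a bond order of 0.29 at the transition state and C5-C4 with a bond order of 0.29. The old bonds show C9-C4 with a bond order of 2.55, Cl8-C5 with a bond order of 1.18 and C5-Cl6 with a bond order of 1.18. Counted as progress, C5-C9 has made 27% of its change in bond order, and C5-C4 has made 28% of its change in bond order. On average the two forming bonds stand at 27% of their change in bond order. At the transition state, C5-C4 and C5-C9 are about equally far along. As to the position of the saddle on the path, the blind forecast that the transition state would be early holds: the transition state is early.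

Energies come next, and a sceptic wants their terms stated. Unless something else is named, an energy here is a free energy (harmonic, 1 M) at B3LYP-D3(BJ)/def2-SVP in the gas phase, and a barrier is counted from the complex of the two partners.

Which pair of frontier orbitals stands closer? The gap from the HOMO of partner B to the LUMO of partner A at B3LYP-D3(BJ)/def2-SVP, 3.7 eV, is smaller than the gap from the HOMO of partner A to the LUMO of partner B at B3LYP-D3(BJ)/def2-SVP, 8.0 eV. Does charge move that way? Partner B has given up 0.17 e of charge at the transition state, and partner A has taken up 0.17 e of charge at the transition state.

What does it cost to bring each partner into its shape at the crest? The electronic distortion energy of partner B at B3LYP-D3(BJ)/def2-SVP in the gas phase, 3.0 kcal/mol, is larger than that of partner A, 0.6 kcal/mol. Set against that cost is an electronic interaction energy of -5.9 kcal/mol between the two distorted partners at the transition state at B3LYP-D3(BJ)/def2-SVP in the gas phase.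

What does the whole step release? For the step as a whole, the calculation has a -61.3 kcal/mol reaction energy in free energy (harmonic, 1 M) between the minima at the two ends of the path at B3LYP-D3(BJ)/def2-SVP in the gas phase.

The height remains, and one functional is a thin basis for it. One computed figure is a 4.0 kcal/mol barrier in free energy (harmonic, 1 M) above the complex of the two partners at PBE0-D3(BJ)/def2-SVP//B3LYP-D3(BJ)/def2-SVP in the gas phase. Another computed value is a 4.2 kcal/mol barrier in free energy (harmonic, 1 M) above the complex of the two partners at PBE0-D3(BJ)/def2-TZVP//B3LYP-D3(BJ)/def2-SVP in the gas phase. A third is a 7.6 kcal/mol barrier in free energy (harmonic, 1 M) above the complex of the two partners at ωB97X-D/6-311+G(d,p)//B3LYP-D3(BJ)/def2-SVP in the gas phase. Finally the calculation yields a 5.7 kcal/mol barrier in free energy (harmonic, 1 M) above the complex of the two partners at B3LYP-D3(BJ)/def2-SVP in the gas phase. The blind forecast of 10.0 kcal/mol for the barrier in free energy (harmonic, 1 M) above the complex of the two partners at B3LYP-D3(BJ)/def2-SVP in the gas phase came out 4.3 kcal/mol too high.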